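Start with the rings of `c1[c:6]([NH:7][C:4]([c:3]2[cH:1]c3ccccc3o2)=[O:2])n(nc1C)-c1nc(c2cnn(c2n1)-c1cc(C)ccc1)O`, molecule A. A pyrazole ring is fused to a pyrimidine ring. A methylphenyl ring sits on a nitrogen of the pyrazole part, while a hydroxyl group and a further pyrazole ring, joined through its nitrogen, sit on the pyrimidine part. C6 of that outer pyrazole carries N7, and N7 carries H7 and C4, the carbonyl carbon with O2, whose other neighbour is C3 of a benzofuran.

Now turn to `c1cnccc1N[C:11](=[O:9])[C:8](=[O:12])[NH:14][c:10]1c2ccc(cc2[nH]c1C(c1ccccc1)=O)Cl`, molecule B. Its core is an indole with a chlorine on the benzene ring and a benzoyl group on the carbon beside the ring nitrogen. C10 of the indole carries N14, and N14 carries H14 and C8, the carbonyl carbon with O12. C8 is bonded to C11, a further carbonyl carbon with O9, whose amide nitrogen bears a pyridine ring.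

What moves here? Each shows a rotation about the bond from carbon to nitrogen of an N-aryl amide. You see the same core at the moving part in both drawings: a carbonyl carbon bonded to a nitrogen that holds a hydrogen and a ring carbon. The neighbours differ, though: C4 has a ring carbon beside it and C8 a carbonyl carbon, while N7 sits on a pyrazole and N14 on an indole. The energies and structures were computed with the neural network potential OrbMol v2. At the start C6 of molecule A stands on the side of O2, and at the end H7 does.

How is the height counted? Gas-phase electronic energy is meant, measured from the starting form. A barrier of 13.9 kcal/mol for molecule A stands on this path. A single starting conformer stands behind each barrier. The step of molecule A ends 5.0 kcal/mol above its start, and from there you recross a return barrier of molecule A of 8.9 kcal/mol.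

And the axis? C4-N7 of molecule A is 1.37 Å at the start, 1.44 Å at the transition state and 1.38 Å at the end. The angle sum at N7 of molecule A goes from 360° at the start to about 340° at the saddle point and to 360° at the end. At the saddle point both groups on N7 of molecule A lean toward O2, one on each face of the carbonyl plane. A turn about C4-C3 of molecule A comes with the motion. At the start the departure from flat about C4-C3 of molecule A is about 25°, at the saddle point about 5°, at the end about 30°.

C10 and H14 of molecule B trade places: C10 is on the side of O12 at the start, H14 at the end. A saddle point 19.2 kcal/mol above the start for molecule B stands on this path. The step of molecule B ends 8.0 kcal/mol above its start, and from there you face a barrier of 11.2 kcal/mol for the way back of molecule B.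

What does the axis do this time? At the start C8-N14 of molecule B is 1.34 Å, at the transition state 1.42 Å, at the end 1.35 Å. N14-C10 of molecule B turns as well on the way. What becomes of the contact between H14 and O9? At the saddle point the distance H14···O9 of molecule B comes to 2.8 Å; it is 2.2 Å at the start and 3.8 Å at the end. The potential imitates ωB97M-V with def2-TZVPD. The total of the bond angles around N14 of molecule B is 360° at the start, about 335° at the transition state and 359° at the end. Each molecule has one computed saddle point here, and more may exist. At the saddle point both groups on N14 of molecule B lean away from O12, one on each face of the carbonyl plane. The molecules differ in more than the groups beside the axis.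

How do the barriers compare? Molecule A passes over a barrier 5.3 kcal/mol lower than that of molecule B.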